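What changes in this step, and what do I allow for on the barrier of a next step of the same kind?

Let us read the drawing first: `C[NH:3][C:6](C)(C)[C:5](N)=[O:4]>>C[NH:3][C:5]1(N)[O:4][C:6]1(C)C`. The reactant is a single molecule, an amino amide. C6 carries two methyl groups and the nitrogen N3, and it is bonded to the neighbouring carbon C5. N3 bears one methyl group and one hydrogen. C5 is the amide carbon, with its double bond to O4 and an unsubstituted amino group.

In this step, as in every member of its class, a carbon-nitrogen bond forms, a carbon-oxygen bond forms, a carbon-nitrogen bond breaks and a carbon-oxygen double bond becomes a single bond; the members are steps that start from one molecule, all from two public data sets and recomputed here. In the steps of one class the same bonds change and the same ones share an atom; the members have at most 9 non-hydrogen atoms.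

Now to the labels in this molecule. The methylamino group passes from C6 to its neighbour C5: the C6-N3 bond breaks and the N3-C5 bond forms. In the same step the C6-O4 bond forms and C5-O4 drops to a single bond. At the saddle point the reacting atoms form a ring of four atoms. The product is an epoxide: C5, C6 and O4 make up a new three-membered ring. C5 now bears both the methylamino group and the amino group, and C6 bears O4 and its two methyl groups.

Both barriers are electronic energies in the gas phase, counted from the minimum at the reactant end of the path, on geometries from B3LYP-D3(BJ)/def2-SVP. This step's barrier is 76.3 kcal/mol at B3LYP-D3(BJ)/def2-SVP and 78.5 kcal/mol at ωB97M-V/def2-TZVP: it moves by +2.2 kcal/mol. In its class, 109 steps computed alike, the same change comes to -2.7 kcal/mol in the median and to between -5.6 kcal/mol and +1.6 kcal/mol in eight of ten: this step lies over the upper end of that span. A median move of -2.7 kcal/mol is less than the scatter around it: the allowance counts for more than the median; for a next step of this class computed alike, add the class's median to its barrier at B3LYP-D3(BJ)/def2-SVP and allow 4.3 kcal/mol either way for the barrier at ωB97M-V/def2-TZVP: in the class itself that held for eight of ten or more of the steps. Taken as it is, this step's barrier at B3LYP-D3(BJ)/def2-SVP misses the one at ωB97M-V/def2-TZVP by 2.2 kcal/mol; the class's median added gives a sum of 73.6 kcal/mol, 4.9 kcal/mol away: outside the allowance; on this step the median added makes the miss larger, not smaller. This step is one of the 109 steps counted.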